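`CC(C)C[S:2][O:1][CH2:9][C:6]#[CH:8]`

Look first at what sits on the reacting atoms. On the left of the drawing, S2 carries an isobutyl group and is bonded to O1. You then go from O1 to the methylene carbon C9, from C9 to C6, and across a triple bond to C8, the terminal carbon, which bears one hydrogen. Here is the reaction as drawn: `CC(C)C[S:2][O:1][CH2:9][C:6]#[CH:8]>>CC(C)C[S@:2]([CH:8]=[C:6]=[CH2:9])=[O:1]`. As drawn, from left to right, this step is a [2,3]-sigmatropic rearrangement of a propargylic sulfenate to an allenyl sulfoxide.

Now compare the two sides, as you would on the board. C8-S2 forms and C9-O1 breaks. O1 stays on S2, and S2 keeps its isobutyl group, so on the right S2 holds O1, C8 and that group. C6-C9 rises to a double bond and O1-S2 rises to a double bond, while C8-C6 is triple on the left and double on the right.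

What would you expect from these structures alone? The forecaster reasoned that the electrons would shift around one cyclic transition state; it concluded that the path would have a single stage with no intermediate. The forecaster argued that a weak sulfur-oxygen single bond would give way to a strong sulfur-oxygen double bond. It judged that a strongly exothermic step should have an early transition state. The forecaster reasoned that the lone pair on S2 would be the nucleophilic part, so the bond to C8 should change before the bond between C9 and O1 gives way. The forecaster also thought that this kind of shift would go readily near room temperature, and it expected a barrier to match.

Now walk the path with the calculation. The level is B3LYP-D3(BJ)/def2-SVP in the gas phase and the energies are given in electronic energy, unless something else is named; a barrier is counted from the minimum at the reactant end of the path. The charges are IAO charges and the bond orders are of Wiberg's kind, in the IAO basis.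

Keep your eye on C8-S2 and C9-O1. 2% into the stretch of the path in which the bonds change, the electronic energy at B3LYP-D3(BJ)/def2-SVP in the gas phase stands at 9.9 kcal/mol above the minimum at the reactant end of the path; C8-S2 is 2.88 Å long (bond order 0.04), C9-O1 is 1.47 Å long (0.89).

Where does the transition state lie? The transition state lies at 45% of the stretch of the path in which the bonds change. The blind forecast that the transition state would be early does not hold: judged by how far the bond changes have come at the transition state, 50% on average (under 40% early, over 60% late), the transition state is central; the per cent of the stretch says where it lies on the way, which is another measure.

How high is the climb? It comes out as a 22.5 kcal/mol barrier in electronic energy above the minimum at the reactant end of the path at ωB97M-V/def2-TZVP//B3LYP-D3(BJ)/def2-SVP in the gas phase. Beside it stands a 21.7 kcal/mol barrier in electronic energy above the minimum at the reactant end of the path at B3LYP-D3(BJ)/def2-SVP in the gas phase. The blind forecast of 16.0 kcal/mol for the barrier in electronic energy above the minimum at the reactant end of the path at B3LYP-D3(BJ)/def2-SVP in the gas phase was 5.7 kcal/mol too low.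

And do C8-S2 and C9-O1 change one after the other? C8-S2 reaches half of its change at 44% of the stretch of the path in which the bonds change, and C9-O1 reaches half of its change at 45% of that stretch. C8-S2 and C9-O1 are about equally far along at the transition state. The blind forecast that C8-S2 would change before C9-O1 along the path stays open: the calculation does not settle it.

As for the form of the path, the forecast that the path would run in one stage holds: the path has a single stage.

Look again at C8-S2 and C9-O1. 98% into the stretch of the path in which the bonds change, the electronic energy at B3LYP-D3(BJ)/def2-SVP in the gas phase stands at 9.7 kcal/mol above the minimum at the reactant end of the path; C8-S2 is 1.89 Å long (bond order 0.76), C9-O1 is 2.77 Å long (0.05). At 98% of that stretch the path is not yet at its end: the energy there lies 5.0 kcal/mol above the minimum at the product end of the path. The calculation gives a 4.7 kcal/mol reaction energy in electronic energy between the minima at the two ends of the path at B3LYP-D3(BJ)/def2-SVP in the gas phase. The def2-SVP basis is too small for the bonds of oxidised sulfur. B3LYP-D3(BJ)/def2-SVP puts this step's reaction energy too high: on the same geometries ωB97M-V/def2-TZVP gives -4.3 kcal/mol. In electronic energy the step is therefore downhill, not uphill.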